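In the step `Brc1ccc([C:5]#[N+:3][N-:8][C:1]2=[C:10]([CH3:4])CCC2)cc1>>Brc1ccc(/[CH:5]=[N:3]/[N:8]=[C:1]2/CCC[C:10]2=[CH2:4])cc1`, the reactant carries a para-bromophenyl group on C5 and a methyl group, C4, on the ring carbon C10. As drawn, from left to right, this step is a [1,6] shift of hydrogen from a methyl group, cis to the dipole on the far carbon of the vinyl group, to the nitrile carbon of an N-vinyl nitrile imine, giving an azine. This shift is one of two rival steps of this nitrile imine, and this calculation does not show it to beat the other, ring closure to a 4H-pyrazole. The reactant is a cyclopentene whose ring double bond joins C1 and C10. C1 carries N8, the nitrogen with the formal negative charge, and N8 is joined to N3, the nitrogen with the formal positive charge. N3 has a triple bond to C5, and C5 has no hydrogen; its two neighbours are N3 and the aromatic ring. C4 has three hydrogens, H4 among them, and its one carbon neighbour is C10. Along the chain from C4 through C10, C1, N8 and N3 to C5 there are six atoms, with the donating carbon and the receiving carbon at its two ends. The product carries no formal charges, and its five-membered ring holds no double bond within the ring. The new bond on the product side is H4-C5, and the bond that is gone is H4-C4: H4 passes from C4 to C5. C4-C10 rises to a double bond, which makes C4 a terminal methylene carbon. C1-N8 rises to a double bond as well, and C10-C1 drops to a single bond. N3-C5, triple in the reactant, is a double bond in the product, where C5 bears the former H4 and the para-bromophenyl group. All energies are electronic energies in the gas phase; a reaction energy is the difference between the reactant and the product, each at its lowest located minimum; one set of geometries, optimised at B3LYP-D3(BJ)/def2-SVP, serves both levels. This step's reaction energy is -21.5 kcal/mol at B3LYP-D3(BJ)/def2-SVP and -29.0 kcal/mol at ωB97M-V/def2-TZVP; the shift is -7.5 kcal/mol. In this class, with 99 steps counted, the shift has its median at -7.2 kcal/mol; -8.6 kcal/mol to -5.9 kcal/mol holds eight of ten; this step, one of those counted, lies inside that span. Given a further step of the class, the class's rule gives that step's reaction energy at ωB97M-V/def2-TZVP as the one at B3LYP-D3(BJ)/def2-SVP less 7.2 kcal/mol; 1.4 kcal/mol is the margin, as far as that span reaches from the median; the margin tells how well the one level can stand in for the other in this class, not how accurate either is. For this step the rule yields -21.5 kcal/mol less 7.2 kcal/mol, that is -28.7 kcal/mol; the calculation at ωB97M-V/def2-TZVP has -29.0 kcal/mol, 0.3 kcal/mol away, inside the margin; the rule aside, 7.5 kcal/mol separates the value at B3LYP-D3(BJ)/def2-SVP from the value at ωB97M-V/def2-TZVP.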